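Bonds to track in `C[S@:2](=O)c1ccc(Cl)cc1.C1CC1[C:5](=[O:8])[O:6][OH:3]>>C[S:2](=O)(c1ccc(Cl)cc1)=[O:3].C1CC1[C:5]([OH:8])=[O:6]`: S2-O3 forms, H3-O8 forms, O3-H3 breaks and O3-O6 breaks. Start with the sulfoxide `C[S@:2](=O)c1ccc(Cl)cc1`. S2 carries a methyl group, one oxo oxygen and a chlorophenyl ring. The peracid `[O:8]=[C:5]([O:6][OH:3])C1CC1` has a three-membered carbon ring. C5 is joined to that ring, holds O8 as its carbonyl oxygen and links through O6 to O3, and O3 carries H3. Worth keeping straight: O3 goes to S2, while H3 goes to O8, a different atom of the same acid. The sulfone `C[S:2](=O)(=[O:3])c1ccc(Cl)cc1` has O3 as its new oxo oxygen on S2. The acid `[O:6]=[C:5]([OH:8])C1CC1` has the former H3 on O8. C5-O8 drops to a single bond and O6-C5 rises to a double bond.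

The step drawn here, read from left to right, is an oxidation of a sulfoxide to a sulfone by a peracid. The barrier is computed for the neutral sulfoxide and the neutral peracid in the gas phase, so it gives no rate, and this step alone does not show how a sulfoxide compares with its sulfide.

Conventions for these notes: here the level is B3LYP-D3(BJ)/def2-SVP in the gas phase, energies are told in electronic energy and a barrier is measured from the complex of the two partners, save where something else is named. Also, charges are IAO charges and bond orders are Wiberg bond orders in the IAO basis.

Atoms to watch on the path are S2 and O3, then O3 and O6. 4% of the way along the stretch of the path in which the bonds change, the electronic energy at B3LYP-D3(BJ)/def2-SVP in the gas phase lies 8.9 kcal/mol above the complex of the two partners; S2-O3 measures 2.43 Å (bond order 0.08), H3-O8 measures 1.73 Å (0.10), O3-H3 measures 1.00 Å (0.74), O3-O6 measures 1.46 Å (0.90).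

Where on the way does the transition state lie? 41% of the stretch of the path in which the bonds change lies before the transition state. The climb to that saddle point comes out as a barrier of 15.7 kcal/mol at B3LYP-D3(BJ)/def2-SVP in the gas phase, in electronic energy, above the complex of the two partners. Next to it stands a barrier of 24.7 kcal/mol at ωB97M-V/def2-TZVP//B3LYP-D3(BJ)/def2-SVP in the gas phase, in electronic energy, above the complex of the two partners.

How far have the four bonds moved at that saddle point? At the transition state the four forming and breaking bonds stand, on average, at 24% of their change in bond order; under 40% counts as early and over 60% as late, so it is early; the per cent of the stretch measures something else, the place on the way. Which has come further there, O3-O6 or S2-O3? O3-O6 is further along than S2-O3 at the transition state. And how do the two bonds at H3 compare there? At the transition state, H3-O8 and O3-H3 are about equally far along.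

Do the bonds change together or one after the other along the path? Along the path S2-O3 lags behind O3-O6. For the oxygen transfer, O3-O6 has made half of its change by 43% of the stretch of the path in which the bonds change. On the sulfur side, S2-O3 has made half of its change by 61% of that stretch. What about the two bonds at H3? Along the path H3-O8 and O3-H3 change together. For the record, H3-O8 has made half of its change by 87% of the stretch of the path in which the bonds change. Along the path the bonds change in one stage.

Now H3 between O3 and O8, and the distance O3-O6. 98% of the way along the stretch of the path in which the bonds change, the electronic energy at B3LYP-D3(BJ)/def2-SVP in the gas phase lies 24.3 kcal/mol below the complex of the two partners; S2-O3 measures 1.63 Å (bond order 0.99), H3-O8 measures 1.03 Å (0.67), O3-H3 measures 1.56 Å (0.18), O3-O6 measures 2.29 Å (0.03). The point at 98% of that stretch is not the path's end: its energy stands 36.3 kcal/mol above the minimum at the product end of the path. The calculation gives a -60.6 kcal/mol reaction energy at B3LYP-D3(BJ)/def2-SVP in the gas phase, in electronic energy, between the minima at the two ends of the path. The def2-SVP basis is too small for the bonds of oxidised sulfur. On the same geometries the more reliable ωB97M-V/def2-TZVP gives this step a reaction energy of -75.1 kcal/mol.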